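The forecaster's first thought on seeing these two structures was that the dipole should be high-lying and strongly nucleophilic. Here is the step as drawn: `[CH:9]#[N+:1][CH2-:4].CCOC(=O)/[CH:2]=[CH:7]/C>>CCOC(=O)[C@H:2]1[CH2:4][N:1]=[CH:9][C@@H:7]1C`. As drawn, from left to right, this step is a 1,3-dipolar cycloaddition of a nitrile ylide to an alkene. Partner A is `[CH:9]#[N+:1][CH2-:4]`, which bears N1, C4 and C9, and partner B is `C/[CH:7]=[CH:2]/C(=O)OCC`, which bears C2 and C7.

I read the drawing before anything else. In partner A, N1 stands between C9 and C4. N1 carries the formal plus charge and C4 the formal minus charge. C9 has one hydrogen and C4 has two. In partner B, C2 carries the ester group and C7 carries the methyl group. C7-C2 is the double bond. Two bonds must form, C9-C7 and C4-C2. C7-C2 drops to a single bond, and the C9-N1 triple bond drops to a double bond. The product holds a five-membered ring. I commit to that map.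

Now the forecaster's road to a barrier. The forecaster reasoned that the ester group would pull down the empty orbital of the alkene. This dipole and this alkene should therefore meet over a low barrier. The drawing joins C4 to C2 and C9 to C7. The forecaster judged that pairing to be the electronically less matched one, probably wrongly, since a simple nitrile ylide usually joins its nitrile carbon, here C9, to the carbon β to the ester, here C7. The methyl group on C7 should add a further cost at C9. On the forecaster's view, both effects should push the barrier up somewhat. The forecaster concluded that the reactivity of the dipole would still keep the barrier within bounds.

Then the saddle point. The forecaster expected an early transition state, because the barrier should be low and the reaction strongly exothermic. Both forming bonds should be long there. The forecaster reasoned that C4-C2 would be the shorter of the two, with the more nucleophilic end of the dipole at C4, a premise that is probably mistaken, since in a simple nitrile ylide that end is usually the nitrile carbon, C9. On the forecaster's premise, C9-C7 should be the longer one, with the methyl group on C7 and a supposedly less reactive carbon at C9.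

I turn to the calculation now. The saddle point has the ester carbonyl group s-cis to the reacting C7-C2 double bond and carries a single imaginary frequency of 339i cm-1. I need the convention before any energy. Unless something else is named, an energy here is an electronic energy at ωB97M-V/def2-TZVP on geometries from B3LYP-D3(BJ)/def2-SVP in the gas phase, and a barrier is counted from the separated molecules.

Now the height of the climb. In the calculation, on the geometries optimised at B3LYP-D3(BJ)/def2-SVP, the saddle point's and those of the minima on both sides, the barrier in electronic energy above the separated molecules in the gas phase comes to 2.8 kcal/mol at M06-2X/def2-TZVP, 4.4 kcal/mol at ωB97X-D/def2-TZVP and 2.9 kcal/mol at ωB97M-V/def2-TZVP. The blind forecast of 9.5 kcal/mol for the barrier in electronic energy above the separated molecules at ωB97M-V/def2-TZVP//B3LYP-D3(BJ)/def2-SVP in the gas phase lies 6.6 kcal/mol over the calculated value. Across the whole step the calculation gives a reaction energy in electronic energy between the separate, relaxed molecules of the two sides at ωB97M-V/def2-TZVP//B3LYP-D3(BJ)/def2-SVP in the gas phase that comes to -74.0 kcal/mol.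

I go to the geometry. The optimised structure has C9-C7 at 2.28 Å at the transition state. The forecast of 2.40 Å for C9-C7 is 0.12 Å longer than the calculated value and counts as a hit. The other forming bond sits at C4-C2 at 2.68 Å. The forecast of 2.25 Å for C4-C2 is 0.43 Å shorter than the calculated value. The guess that C4-C2 would be the shorter forming bond does not hold. The product end of the path has C9-C7 at 1.52 Å at the product end of the path and C4-C2 at 1.56 Å.

Next I check the frontier orbitals. The gap from the HOMO of partner B to the LUMO of partner A at B3LYP-D3(BJ)/def2-SVP, 6.9 eV, is larger than the gap from the HOMO of partner A to the LUMO of partner B at B3LYP-D3(BJ)/def2-SVP, 4.6 eV. I fix the scale for charges and bonds. By bond order is meant the Wiberg bond order in the IAO basis, by charge the IAO charge, at B3LYP-D3(BJ)/def2-SVP. Partner A has given up 0.17 e of charge at the transition state, and partner B has taken up 0.17 e of charge at the transition state.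

How far have the forming bonds come? The saddle point has a C9-C7 bond order of 0.29 at the transition state and a C4-C2 bond order of 0.16. C9-C7 stands at 29% of its change in bond order, and C4-C2 stands at 17% of its change in bond order. On average the two forming bonds stand at 23% of their change in bond order. Along the path the bonds change in one stage.

That leaves the look of the saddle point. The blind forecast that the transition state would be early holds: the transition state is early.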